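Take the bonds that have to be made and broken, named by their atom labels, and read them off this step: `C1C[C:1]([CH:8]=[CH2:3])=[CH:4]C1.COC[CH:5]=[S:6]>>COC[C@H:5]1[CH2:3][CH:8]=[C:1]2CCC[C@H:4]2[S:6]1`. The step drawn here, read from left to right, is a hetero-Diels-Alder reaction of a diene with a thiocarbonyl compound.

What do you have on the left? The diene `[CH2:3]=[CH:8][C:1]1=[CH:4]CCC1` is a cyclopentene ring with its double bond between C1 and C4, and C1 carries a vinyl group, with C8 attached to the ring and C3 as its methylene end. C4 is a ring carbon with one hydrogen. The thiocarbonyl compound `COC[CH:5]=[S:6]` has a double bond between C5 and S6, and C5 carries one hydrogen and the methoxymethyl group.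

And on the right? The product `COC[C@H:5]1[CH2:3][CH:8]=[C:1]2CCC[C@H:4]2[S:6]1` has a six-membered ring holding sulfur, fused to the five-membered carbocycle through C1-C4. Which bonds are new? C3-C5 forms between the methylene end of the diene and the thiocarbonyl carbon, and C4-S6 forms between the ring carbon and sulfur. What is gone? The double bonds C3-C8, C1-C4 and C5-S6: each drops to a single bond, while C8-C1 rises to a double bond. What sits at the reacting atoms now? C3 is a methylene group, and C4 and C5 each keep one hydrogen and are stereocentres as drawn, with the methoxymethyl group on C5.

Each reaction energy is taken between the separate, relaxed molecules of the two sides; one set of geometries, optimised at B3LYP-D3(BJ)/def2-SVP, serves both levels; the energies are electronic, in the gas phase. This step's reaction energy reads -33.8 kcal/mol at B3LYP/def2-SVP and -42.1 kcal/mol at B3LYP-D3(BJ)/def2-SVP: the reaction energy shifts by -8.3 kcal/mol. For this class (160 counted steps), the median shift is -11.5 kcal/mol and eight of ten fall between -14.2 kcal/mol and -7.9 kcal/mol; not among those counted, this step lies inside that span. For a further step in this class, the reaction energy at B3LYP-D3(BJ)/def2-SVP is estimated as the one at B3LYP/def2-SVP less 11.5 kcal/mol, with a margin of 3.6 kcal/mol, as far as that span reaches from the median; the margin is on the shift between the two levels alone, not on how accurate either level is. For this step the rule yields -33.8 kcal/mol less 11.5 kcal/mol, that is -45.3 kcal/mol; at B3LYP-D3(BJ)/def2-SVP the calculation gives -42.1 kcal/mol; the difference, 3.2 kcal/mol, is inside the margin; without the median shift the two values lie 8.3 kcal/mol apart.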